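Which groups sit at the reacting atoms? The step is drawn as `CC(=O)N1[CH2:5][CH:3]=[C:9](C)[CH2:8]1>>CC(=O)n1[cH:5][cH:3][c:9](C)[cH:8]1.[H][H]`.

As drawn, from left to right, this step is a loss of dihydrogen from a five-membered ring (a 1,4-elimination across the ring).

What stands on each side? The left side holds one molecule, `CC(=O)N1[CH2:5][CH:3]=[C:9](C)[CH2:8]1`: a five-membered ring of four carbons and one nitrogen, with C3-C9 as its double bond. An acetyl group sits on the ring nitrogen, and a methyl group sits on C9. The right side holds two molecules: the acetylated methylpyrrole `CC(=O)n1ccc(C)c1` and dihydrogen, `[H][H]`.

Which carbons lose hydrogen? C5 and C8 are the ring's two methylene carbons, and each stands next to the ring nitrogen. C8 also stands next to the methyl-bearing C9, and C5 stands next to C3, which carries one hydrogen. The H5-C5 and C8-H8 bonds break, and the second hydrogen on each of these carbons stays in place.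

Which bond is new? H5-H8 forms, and it is the bond of the dihydrogen molecule.

What becomes of the ring bonds? C5-C3 and C9-C8 gain double-bond character, and C3-C9 drops to a single bond.

Both reaction energies are taken between the separate, relaxed molecules of the two sides, the reactant side's energy being taken off the product side's; the geometries, the harmonic frequencies and the energies all come from one level, B3LYP-D3(BJ)/def2-SVP in the gas phase; the class is one in which one molecule becomes two.

A correction of -7.9 kcal/mol leads from this step's reaction energy of 16.9 kcal/mol in electronic energy to 9.0 kcal/mol with zero-point energy.

Splitting one molecule into two turns some vibrations into free motion; each vibration holds zero-point energy even at absolute zero, and the product side carries less of that energy.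

Over 8,144 computed steps of every class in which one molecule becomes two (up to 24 non-hydrogen atoms), the middle one of the corrections is -3.8 kcal/mol; four in five stay between -5.0 kcal/mol and -2.4 kcal/mol; where no class is known, take 3.8 kcal/mol off the electronic reaction energy and keep a margin of 1.4 kcal/mol.

In this class by itself 210 steps are counted: a median correction of -7.7 kcal/mol, with four in five from -8.9 kcal/mol to -7.6 kcal/mol; the step told here stands inside that range.

The finer rule puts the reaction energy with zero-point energy of a further step of the class at its electronic reaction energy less 7.7 kcal/mol, margin 1.2 kcal/mol, that range's farthest reach from its median; the two margins come from how far the corrections scatter; the error of the level itself is in neither.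

This step by the coarser rule: 13.1 kcal/mol, against 9.0 kcal/mol from the calculation, a gap of 4.1 kcal/mol, outside that rule's margin of 1.4 kcal/mol.

The class's rule on this step: 16.9 kcal/mol less 7.7 kcal/mol gives 9.2 kcal/mol, 0.2 kcal/mol from the computed 9.0 kcal/mol, inside the class's margin of 1.2 kcal/mol; the nearer estimate is the class's.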